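A: Start with the ring in which the bonds change: at the saddle point the reacting atoms form a ring of four, and the forming bond also closes a ring of three through a spectator nitrogen. The step is `C[c:4]1[n:2][nH][c:1](O)[cH:5]1>>C[C:4]1=[CH:5][C:1]2(O)N[N:2]12`.

B: Read me the reactant.

A: `C[c:4]1[n:2][nH][c:1](O)[cH:5]1` is a five-membered ring. C1 carries the hydroxyl group and is bonded to the ring nitrogen that bears a hydrogen. That nitrogen is bonded to N2, N2 to C4, C4 to C5, and C5 back to C1. C4 carries the methyl group.

B: And what must happen to reach `C[C:4]1=[CH:5][C:1]2(O)N[N:2]12`?

A: One bond forms, across the ring. C1-N2 is the new bond. No bond breaks. In the product C1, N2 and the nitrogen with the hydrogen make a small ring of three atoms, and C1, C5, C4 and N2 make a ring of four atoms; the two share the bond just made.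

B: What of the other ring bonds?

A: In the product C4-C5 is drawn double, while C1-C5 and C4-N2 are drawn single.

B: Then the questions are open. How high is the climb to that saddle point, how far apart in energy are the two minima, and how much does each number move when the level changes?

A: We need a convention for that: what follows is electronic energy at B3LYP-D3(BJ)/def2-SVP in the gas phase wherever nothing else is named, with each barrier counted from the minimum at the reactant end of the path. The saddle point and the minima on both sides were optimised at that level, and every other level is a single point on those geometries.

B: Begin at the geometry's own level.

A: There the calculation finds a barrier of 93.6 kcal/mol in electronic energy above the minimum at the reactant end of the path at B3LYP-D3(BJ)/def2-SVP in the gas phase. Across the step it has a reaction energy in electronic energy between the minima at the two ends of the path at B3LYP-D3(BJ)/def2-SVP in the gas phase that comes to 81.0 kcal/mol.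

B: Now take the dispersion term away.

A: That leaves a barrier of 93.2 kcal/mol in electronic energy above the minimum at the reactant end of the path at B3LYP/def2-SVP//B3LYP-D3(BJ)/def2-SVP in the gas phase. Said as a shift, at B3LYP-D3(BJ)/def2-SVP, in electronic energy, the D3(BJ) dispersion term moves the barrier, counted from the minimum at the reactant end of the path, by 0.4 kcal/mol, which counts as about the same. For the two minima this level has a reaction energy in electronic energy between the minima at the two ends of the path at B3LYP/def2-SVP//B3LYP-D3(BJ)/def2-SVP in the gas phase that comes to 80.4 kcal/mol.

B: Which level comes next?

A: The next single points yield a barrier of 90.0 kcal/mol in electronic energy above the minimum at the reactant end of the path at M06-2X/def2-TZVP//B3LYP-D3(BJ)/def2-SVP in the gas phase. Against the geometry's own level, in electronic energy in the gas phase, the change from B3LYP-D3(BJ)/def2-SVP to M06-2X/def2-TZVP//B3LYP-D3(BJ)/def2-SVP lowers the barrier, counted from the minimum at the reactant end of the path, by 3.6 kcal/mol. The product end comes with a reaction energy in electronic energy between the minima at the two ends of the path at M06-2X/def2-TZVP//B3LYP-D3(BJ)/def2-SVP in the gas phase that comes to 74.7 kcal/mol.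

B: And the remaining level, reaction energy to begin with?

A: For that one the computed result is a reaction energy in electronic energy between the minima at the two ends of the path at ωB97M-V/def2-TZVP//B3LYP-D3(BJ)/def2-SVP in the gas phase that comes to 74.0 kcal/mol. The saddle point stands at a barrier of 88.2 kcal/mol in electronic energy above the minimum at the reactant end of the path at ωB97M-V/def2-TZVP//B3LYP-D3(BJ)/def2-SVP in the gas phase.

B: And its shift?

A: Here, in electronic energy in the gas phase, the change from B3LYP-D3(BJ)/def2-SVP to ωB97M-V/def2-TZVP//B3LYP-D3(BJ)/def2-SVP lowers the barrier, counted from the minimum at the reactant end of the path, by 5.4 kcal/mol.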